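Step as drawn: `C[C@@:6](C=O)([CH3:8])[N+:1](C)(C)[O-:3]>>C[C:6](C=O)=[CH2:8].C[N:1](C)[OH:3]`. C6 is a quaternary carbon carrying an aldehyde group, a methyl group, the methyl carbon C8 and N1. N1 is an amine oxide nitrogen with the positive formal charge, two methyl groups and O3, which has the negative formal charge. H8 sits on C8, next to C6, and O3 is attached to C6 through N1. As drawn, from left to right, this step is a Cope elimination. Three bonds are drawn as made or broken: H8-C8 breaks, C6-N1 breaks, and H8-O3 forms. C8-C6 rises to a double bond, which gives `[CH2:8]=[C:6](C)C=O`, an unsaturated aldehyde with a methylene end at C8. The other product is the neutral hydroxylamine `C[N:1](C)[OH:3]`, where O3 now bears the former H8 and both formal charges are gone. The geometries come from B3LYP-D3(BJ)/def2-SVP; the barriers, electronic energies in the gas phase, count from the reactant at its lowest located minimum. This step's barrier is 9.6 kcal/mol at B3LYP-D3(BJ)/def2-SVP and 12.0 kcal/mol at B3LYP-D3(BJ)/def2-TZVP: it moves by +2.4 kcal/mol. In its class, 58 steps computed alike, the same change comes to +2.9 kcal/mol in the median and to between +1.7 kcal/mol and +3.7 kcal/mol in eight of ten: this step lies inside that span. What carries over to a next step computed alike is the barrier at B3LYP-D3(BJ)/def2-SVP plus the class's median, with an allowance of 1.2 kcal/mol, as an estimate of the barrier at B3LYP-D3(BJ)/def2-TZVP: the sum lay that near in eight of ten or more of the steps counted. With nothing added this step's barriers at B3LYP-D3(BJ)/def2-SVP and at B3LYP-D3(BJ)/def2-TZVP lie 2.4 kcal/mol apart; the sum with the median, 12.5 kcal/mol, is 0.5 kcal/mol off, within the allowance. This step is one of the 58 steps counted. This step's barrier is better taken from ωB97M-V/def2-TZVP, which on the same geometries gives 24.0 kcal/mol.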